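`CC(C)(C)[CH:11]1[CH:8]=[CH:10][CH2:4][CH:6]=[CH:3]1>>CC(C)(C)[c:11]1[cH:8][cH:10][cH:4][cH:6][cH:3]1.[H][H]`

`c1cc([CH:11]2[CH:8]=[CH:10][CH2:4][CH:6]=[CH:3]2)ccn1>>c1cc(-[c:11]2[cH:8][cH:10][cH:4][cH:6][cH:3]2)ccn1.[H][H]`

The two reactions shown share their class: either one, taken from left to right as drawn, is a loss of dihydrogen from a cyclohexa-1,4-diene to an arene.

Swap one group on C11 and you pass from one starting material to the other: the tert-butyl member carries a tert-butyl group there, the 4-pyridyl member a pyridine ring joined through the ring carbon opposite its nitrogen. On the left-hand side of each reaction stands one molecule, a six-membered carbon ring. It has H11 on C11, H4 on C4, and double bonds at C8-C10 and C6-C3. On the right-hand side stand two molecules: the substituted benzene ring and dihydrogen. For both members, H11-H4 is the new bond, while H11-C11 and C4-H4 are lost. C8-C10 and C6-C3, drawn double on the left, are bonds of the benzene ring on the right. C11-C8, C11-C3, C10-C4 and C4-C6, drawn single on the left, gain double-bond character. The changed group sits directly on C11, an atom that loses its bond to hydrogen. On the right-hand side it is bonded to that same atom, now a benzene ring carbon with no hydrogen. C4, the other carbon losing a hydrogen, lies across the ring from the group.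

Neither the kind of energy nor the medium changes: each number is an electronic reaction energy in the gas phase; the same structures, those optimised at B3LYP-D3(BJ)/def2-SVP, are used at both levels; for both members the reaction energy is taken between the separate, relaxed molecules of the two sides, right-hand side less left-hand side; two reaction energies within 1.0 kcal/mol of each other are too close to call; otherwise the more negative one is named as the lower.

At M06-2X/def2-TZVP the tert-butyl member shows a reaction energy of -1.1 kcal/mol, the 4-pyridyl member one of -3.6 kcal/mol: a difference of 2.5 kcal/mol, and the 4-pyridyl member lies lower.

The tert-butyl member has a reaction energy of 0.4 kcal/mol at ωB97M-V/def2-TZVP, the 4-pyridyl member one of -1.7 kcal/mol: the 4-pyridyl member is lower in reaction energy by 2.1 kcal/mol.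

Subtracting the tert-butyl member's reaction energy from the 4-pyridyl member's gives the energy of a formal exchange: the 4-pyridyl member's reaction forwards, the tert-butyl member's backwards.

The shifts from M06-2X/def2-TZVP to ωB97M-V/def2-TZVP are +1.5 kcal/mol (the tert-butyl member) and +1.9 kcal/mol (the 4-pyridyl member); with its sign, the difference is -2.5 kcal/mol before and -2.1 kcal/mol after the change, 0.4 kcal/mol apart.

In this class, where 107 pairs of 71 reactions are counted, 0.1 kcal/mol is the median size of a difference's change, 1.5 kcal/mol that of a reaction energy's shift; in eight pairs out of ten the change is 0.2 kcal/mol or less; a lower member is named at M06-2X/def2-TZVP in 45 pairs; at ωB97M-V/def2-TZVP that member stays lower in 43, gives way in none, and the call is too close in 2; this pair was itself counted.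

If the pair is a new one of this class, estimate the difference at ωB97M-V/def2-TZVP by the one at M06-2X/def2-TZVP; eight times out of ten the two lie within 0.2 kcal/mol; the ranking is kept in 43 of 45 ranked pairs; single reaction energies are shifted at least twice as much, 1.5 kcal/mol against 0.1 kcal/mol in the median; whether either level is right in itself, these counts do not say.

For this pair the rule is off by 0.4 kcal/mol, a miss outside the 0.2 kcal/mol that covers eight pairs in ten; the 4-pyridyl member stays the lower member, at M06-2X/def2-TZVP and at ωB97M-V/def2-TZVP.

How often such an estimate holds was counted on some computed cases of the class; for further cases it may hold less often.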